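On seeing `CN[C@@H:5](C)[C:8]#[N:2]` and `[C-:8]#[N+:2][C@H:5](C)NC`, the forecaster pictured the cyano group sliding sideways as an intact unit. It reasoned that C5, C8 and N2 would form a triangle at the saddle point. The drawn change is plain: C5-C8 breaks and C5-N2 forms, while the methyl group and the methylamino group stay on C5.

How high should the climb be? The forecaster reasoned that the cyano unit would take on negative character and that C5 would take on positive character. It thought that the lone pair of the amino nitrogen on C5 should steady this positive character, so the barrier should come down. The forecaster argued that a strong bond would still have to be given up for a weaker one, so a climb of some height should remain.

How long should the two partial bonds be? The forecaster expected the triangular arrangement to keep both of them stretched. It guessed that C5-N2 would be the slightly longer of the two.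

Where on the path should the saddle point lie? The forecaster assumed that the product would lie above the reactant, so the transition state should be shifted toward the product side. It concluded that the transition state would be late.

Now to the optimised saddle point, which has a single imaginary frequency of 254i cm-1. The breaking bond starts with C5-C8 measuring 1.49 Å at the reactant end of the path. The saddle point shows C5-C8 measuring 2.29 Å at the transition state. On this distance, the forecast of 2.00 Å for C5-C8 was 0.29 Å too short.

The next question is the new bond. In the same structure the calculation finds C5-N2 measuring 2.43 Å. The forecast of 2.05 Å for C5-N2 was 0.38 Å too short. The bond ends with C5-N2 measuring 1.46 Å at the product end of the path.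

What is the height of the saddle point? A word on conventions comes in here: barriers are counted from the minimum at the reactant end of the path; unless something else is named they are given in electronic energy, in the gas phase, at ωB97M-V/def2-TZVP//B3LYP-D3(BJ)/def2-SVP. With two other functionals the climb comes out as a barrier of 45.0 kcal/mol in electronic energy above the minimum at the reactant end of the path at B3LYP-D3(BJ)/def2-SVP in the gas phase and as a barrier of 45.2 kcal/mol in electronic energy above the minimum at the reactant end of the path at M06-2X/def2-TZVP//B3LYP-D3(BJ)/def2-SVP in the gas phase. The reference level yields a barrier of 43.6 kcal/mol in electronic energy above the minimum at the reactant end of the path at ωB97M-V/def2-TZVP//B3LYP-D3(BJ)/def2-SVP in the gas phase. As for that height, the blind forecast of 42.0 kcal/mol for the barrier in electronic energy above the minimum at the reactant end of the path at ωB97M-V/def2-TZVP//B3LYP-D3(BJ)/def2-SVP in the gas phase was 1.6 kcal/mol too low, which counts as a hit.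

How far have the two bonds come at the top? Here the bond orders are of Wiberg's kind, in the IAO basis and the charges are IAO charges, at B3LYP-D3(BJ)/def2-SVP. By this count C5-C8 stands at 77% of its change in bond order at the transition state, and C5-N2 stands at 13% of its change in bond order. Over both bonds, the two forming and breaking bonds have made 45% of their change in bond order on average. Regarding the place of the saddle point on the path, the blind forecast that the transition state would be late does not hold: this is a central transition state.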